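`CN(C)C(=O)[C:7]#[N+:1][S-:6].CC(C)(C)[C:4]#[CH:2]`

Notes on the nitrile sulfide and alkyne step, for later. On the nitrile sulfide the dimethylamide group sits directly on C7, and C7 is tied to N1 by a triple bond. N1 is joined to S6 at the end of the chain; as drawn, N1 has the formal plus charge and S6 the formal minus charge. On the alkyne the tert-butyl group sits on C4, while C2, the other end of the triple bond, has one hydrogen. So the chain offers two ends, C7 and S6, and the alkyne offers two carbons, C4 and C2. The whole reaction is `CN(C)C(=O)[C:7]#[N+:1][S-:6].CC(C)(C)[C:4]#[CH:2]>>CN(C)C(=O)[c:7]1[n:1][s:6][cH:2][c:4]1C(C)(C)C`.

Reading across the arrow, C7 is bonded to C4 on the right, and S6 is bonded to C2. Those are the new bonds, C7-C4 and S6-C2, and every atom on the left stands in the product. The product as drawn has a five-membered ring, an isothiazole, with nitrogen and sulfur as neighbours. Walking round that ring from C7 gives N1, S6, C2, C4 and back to C7. The dimethylamide group stays on C7 and the tert-butyl group stays on C4, so these two groups stand on neighbouring ring carbons. C2 keeps its hydrogen and now stands between S6 and C4. C7-N1 and C4-C2 are triple bonds on the left and ring bonds on the right. The formal charges on N1 and S6 are absent from the product as drawn. No bond inside the dimethylamide group or the tert-butyl group changes. What remains is the height of the barrier on the way to that ring.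

Energies are electronic, at B3LYP-D3(BJ)/def2-SVP; the barrier is counted from the complex of the two partners; each number in a solvent rests on single points at the gas-phase geometries and is set against the gas phase; 0.5 kcal/mol or less counts as about the same. The saddle point in question lies between the paired nitrile sulfide and alkyne and the drawn product. The calculation gives a barrier of 16.4 kcal/mol in the gas phase. In acetonitrile the conductor-like model raises the barrier by 1.0 kcal/mol and SMD raises it by 1.3 kcal/mol. In toluene the conductor-like model raises the barrier by 0.5 kcal/mol and SMD raises it by 0.9 kcal/mol: the first counts as about the same as in the gas phase. Acetonitrile and toluene leave the barrier about where the other does, 0.5 kcal/mol apart, both in the conductor-like model. Charges are IAO charges. The labelled atoms are C7, N1 and S6 of the nitrile sulfide chain and C4 and C2 of the alkyne: C7-C4 and S6-C2 are the new bonds, and C7-N1 and C4-C2 are the triple bonds that become ring bonds. At the transition state the labelled atoms bear about as much charge, signs aside, as at the reactant end of the path. Of every 100 steps computed alike whose labelled atoms bear about as much charge, signs aside, at the transition state, acetonitrile in the conductor-like model lowers the barrier in 48, leaves it about the same in 35 and raises it in 17: this step is one of the 17 with the higher barrier; in SMD acetonitrile raises this step's barrier.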